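What the forecaster had in front of it was the drawn step, the bonds that change, the level and the medium. What it lacked was every number of the calculation. The discussion keeps that order, with the reasoning from the structures first and the computed values second.

The step is `Fc1ccc([N:5]=[N+:8]=[N-:3])cc1.COC[C:6]#[CH:9]>>COC[c:6]1[n:5](-c2ccc(F)cc2)[n:8][n:3][cH:9]1`. The step drawn here, read from left to right, is a 1,3-dipolar cycloaddition of an azide to an alkyne. Partner A is `[N-:3]=[N+:8]=[N:5]c1ccc(F)cc1`, which bears N3, N5 and N8, and partner B is `[CH:9]#[C:6]COC`, which bears C6 and C9. In the azide, N8 stands between N5 and N3, and N5 bears the para-fluorophenyl ring. In the alkyne, C6 bears the methoxymethyl group and C9 is the terminal carbon. Two bonds form, N5-C6 and N3-C9. The product holds a five-membered ring of three nitrogens and two carbons, with the aryl group and the methoxymethyl group on neighbouring ring atoms.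

The forecaster reasoned that the azide would have to bend and the alkyne would have to distort toward the geometry of the ring, with no catalyst to help. It thought the para-fluorophenyl group should ease the climb slightly. It also thought the methoxymethyl group should neither help nor hinder the alkyne strongly. The forecaster judged that N5-C6 would be the longer and less formed of the two new bonds, because the aryl group on N5 would come to stand beside the methoxymethyl group on C6. It expected N3-C9 to be the shorter, since N3 would be reaching the unsubstituted C9. The forecaster inferred an early transition state, because a ring built from an azide and a triple bond should release a great deal of energy. It pictured a structure still close to bent but separate reactants.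

The calculation comes next. Here the level is ωB97M-V/def2-TZVP//B3LYP-D3(BJ)/def2-SVP in the gas phase, energies are told in enthalpy and a barrier is measured from the separated molecules, save where something else is named. The path runs in one stage, through a saddle point with a single imaginary frequency of 417i cm-1. Across the whole step the calculation has a reaction energy of -70.2 kcal/mol in enthalpy between the separate, relaxed molecules of the two sides at ωB97M-V/def2-TZVP//B3LYP-D3(BJ)/def2-SVP in the gas phase. The climb to the saddle point comes out as a 17.9 kcal/mol barrier in enthalpy above the separated molecules at ωB97M-V/def2-TZVP//B3LYP-D3(BJ)/def2-SVP in the gas phase. The blind forecast of 22.0 kcal/mol for the barrier in enthalpy above the separated molecules at ωB97M-V/def2-TZVP//B3LYP-D3(BJ)/def2-SVP in the gas phase proved 4.1 kcal/mol too high.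

The frontier orbitals of the two partners offer two pairings. Of these, the gap from the HOMO of partner B to the LUMO of partner A at B3LYP-D3(BJ)/def2-SVP, 6.2 eV, is smaller than the gap from the HOMO of partner A to the LUMO of partner B at B3LYP-D3(BJ)/def2-SVP, 6.9 eV.

How long are the two forming bonds at the saddle point? The optimised structure has N5-C6 measuring 2.26 Å at the transition state. The forecast of 2.35 Å for N5-C6 proved 0.09 Å too long, which counts as a hit. For the other forming bond the structure has N3-C9 measuring 2.10 Å. The forecast of 2.20 Å for N3-C9 proved 0.10 Å too long, which counts as a hit. In the finished ring the calculation has N5-C6 measuring 1.37 Å at the product end of the path and N3-C9 measuring 1.36 Å. The motion across the saddle point can be read as well: of the stretching of the two forming bonds in the imaginary mode, N3-C9 makes up 69%.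

How far have the bonds come? Bond orders are Wiberg bond orders in the IAO basis and charges are IAO charges, at B3LYP-D3(BJ)/def2-SVP. The two forming bonds show an N5-C6 bond order of 0.25 at the transition state and an N3-C9 bond order of 0.34. Inside the partners the same structure has an N8-N3 bond order of 2.09 and a C6-C9 bond order of 2.52. Between the partners, partner A has taken up 0.05 e of charge at the transition state, and partner B has given up 0.05 e of charge at the transition state. In terms of progress, N5-C6 has made 20% of its change in bond order at the transition state, and N3-C9 has made 25% of its change in bond order. On average the two forming bonds stand at 22% of their change in bond order, with a synchronicity of 0.89 at the transition state. The blind forecast that the transition state would be early holds: this is an early transition state.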